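`FC(F)(F)[C:6]([CH:1]=[C:7]=[O:8])=[O:3].C1C[C:2](=[O:9])C1>>FC(F)(F)[C:6]1=[CH:1][C:7](=[O:8])[O:9][C:2]2(CCC2)[O:3]1`

`c1cc([C:6]([CH:1]=[C:7]=[O:8])=[O:3])co1.C1C[C:2](=[O:9])C1>>c1cc([C:6]2=[CH:1][C:7](=[O:8])[O:9][C:2]3(CCC3)[O:3]2)co1`

The two reactions shown share their class: either one, taken from left to right as drawn, is a [4+2] cycloaddition of an alpha-oxoketene with a carbonyl compound to a 1,3-dioxin-4-one.

The trifluoromethyl member and the 3-furyl member have the same partner on the left-hand side, cyclobutanone, with carbonyl carbon C2 and carbonyl oxygen O9. The other partner in both has the same reacting chain: O3 is double-bonded to C6, C6 is singly bonded to C1, C1 is double-bonded to C7, and C7 is double-bonded to O8. The right-hand side of each reaction is one molecule, in which a six-membered ring and a four-membered ring share one carbon atom. The ring that holds the oxygens runs through C6, C1, C7, O9, C2 and O3, and C2 is the shared atom. The right-hand side has two bonds that the left-hand side lacks: O3-C2 and C7-O9. C6-C1 rises to a double bond. O3-C6 drops to a single bond, as do C1-C7 and C2-O9. No pair of atoms bonded on the left-hand side is parted on the right-hand side. The one group that is changed stands on C6: in the trifluoromethyl member, C6 bears a carbon with three fluorines, and in the 3-furyl member, a ring carbon of the furan. On the left-hand side the group sits on the carbonyl carbon C6. On the right-hand side it sits on the same atom, now a ring carbon bonded to O3 and double-bonded to C1, so on each side it stands directly on an atom whose bonds change.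

Right-hand side less left-hand side, taken between the separate, relaxed molecules of the two sides: that is either member's reaction energy; the reaction energies compared are electronic ones, from the single level B3LYP-D3(BJ)/def2-SVP; structures are not part of the comparison: reactants and products are the gas-phase ones in both media; a difference of 1.0 kcal/mol or less is too close to call; above that, the lower reaction energy is the more negative or less positive one. Taken in the gas phase, the reaction energy is -29.9 kcal/mol in the trifluoromethyl member's case and -31.2 kcal/mol in the 3-furyl member's; the difference comes to 1.3 kcal/mol, and the lower value belongs to the 3-furyl member. In a conductor-like polarizable continuum model of toluene the trifluoromethyl member shows a reaction energy of -28.4 kcal/mol, the 3-furyl member one of -29.8 kcal/mol: a difference of 1.4 kcal/mol, and the 3-furyl member lies lower. The difference, the 3-furyl member's reaction energy less the trifluoromethyl member's, is what a formal exchange would cost or give: the 3-furyl member's reaction forwards together with the trifluoromethyl member's backwards. The shifts from the gas phase to the conductor-like model of toluene are +1.5 kcal/mol (the trifluoromethyl member) and +1.4 kcal/mol (the 3-furyl member); the difference was -1.3 kcal/mol and becomes -1.4 kcal/mol: a change of 0.1 kcal/mol. The count for this class covers 824 pairs built from 468 reactions: signs aside, the median is 0.9 kcal/mol for a reaction energy's shift and 0.3 kcal/mol for a difference's change, and 0.6 kcal/mol bounds the change in eight pairs out of ten; of 551 pairs with a lower member in the gas phase, that member is still the lower in the conductor-like model of toluene in 524, the other one in none, and the call is too close in 27; that count includes this pair. Given a further pair from this class, the difference in the gas phase serves as the estimate in the conductor-like model of toluene, to within 0.6 kcal/mol eight times out of ten; of the 551 ranked pairs the ranking survives in 524; for a single reaction energy the median shift is 0.9 kcal/mol, two times the difference's 0.3 kcal/mol or more; the 0.6 kcal/mol reflects how the differences scatter, not how accurate the continuum model is. Carried over unchanged, this pair's difference would be off by 0.1 kcal/mol, within the 0.6 kcal/mol allowed; the ranking is the same both times: the 3-furyl member lies lower in the gas phase and in the conductor-like model of toluene.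

How often such an estimate holds was counted on some computed cases of the class; for further cases it may hold less often.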